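`O=[C:5]([CH:8]=[N+:6]=[N-:4])[CH2:1]Cc1c(F)c(F)c(F)c(F)c1F`

A diazo group and a methylene carbon sit on the carbonyl carbon C5 in the reaction as drawn: `O=[C:5]([CH:8]=[N+:6]=[N-:4])[CH2:1]Cc1c(F)c(F)c(F)c(F)c1F>>[N:4]#[N:6].O=[C:5]=[CH:8][CH2:1]Cc1c(F)c(F)c(F)c(F)c1F`. As drawn, from left to right, this step is a Wolff rearrangement.

What stands on the left? One molecule, a diazo ketone `[N-:4]=[N+:6]=[CH:8][C:5](=O)[CH2:1]Cc1c(F)c(F)c(F)c(F)c1F`. C8 is the diazo carbon and carries one hydrogen. N6 is the central nitrogen of the diazo group, with a formal positive charge, and N4 is its terminal nitrogen, with a formal negative charge. C1 carries two hydrogens, and a second methylene links it to a pentafluorophenyl ring. All five fluorines stand on that ring, and none stands on a reacting atom.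

What stands on the right? Two molecules: dinitrogen `[N:4]#[N:6]`, built from N4 and N6, and the ketene `O=[C:5]=[CH:8][CH2:1]Cc1c(F)c(F)c(F)c(F)c1F`, whose chain of double bonds runs from the oxygen through C5 to C8.

Which bonds are new, and which are gone? One bond is new: C1-C8 forms. Two are gone: C1-C5 breaks, and C8-N6 breaks.

Which bonds between atoms that remain joined differ in the drawing? C5-C8 rises to a double bond. N6-N4 is drawn double on the left and triple on the right.

What becomes of the formal charges? The two on N4 and N6 are gone, and neither molecule on the right carries one.

Both reaction energies are taken between the separate, relaxed molecules of the two sides, the reactant side's energy being taken off the product side's; geometries, harmonic frequencies and energies are all computed at B3LYP-D3(BJ)/def2-SVP in the gas phase; in this class one molecule becomes two; 298.15 K, every species an ideal gas at 1 atm.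

For this step the calculation gives a reaction energy of -22.4 kcal/mol in electronic energy and of -35.3 kcal/mol in free energy: its correction is -12.9 kcal/mol.

By itself the entropy term is -10.9 kcal/mol: each of the two products has translation and rotation of its own, where the one reactant had a single share; the remaining -2.0 kcal/mol of the correction comes from zero-point energy and thermal enthalpy.

Over all 8,144 computed steps in which one molecule becomes two, whatever their class, none larger than 24 non-hydrogen atoms, around a median of -15.1 kcal/mol, four in five of the corrections lie from -17.1 kcal/mol to -13.3 kcal/mol; for a step whose class is not counted, that gives: electronic reaction energy less 15.1 kcal/mol, margin 2.0 kcal/mol. The margin is too narrow for some kinds of splitting, though, which take off about 18 kcal/mol.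

In this one class 110 steps are counted: median correction -12.7 kcal/mol, four fifths of them between -13.3 kcal/mol and -12.1 kcal/mol; this step's own correction lies inside that range.

The reaction energy in free energy of a further step of this class is estimated by its electronic reaction energy less 12.7 kcal/mol, the margin being 0.6 kcal/mol (how far that range reaches from its median); neither margin says how accurate a reaction energy is at this level: each measures the spread of the correction.

The coarser rule, worked on this step, gives -37.5 kcal/mol where the calculation has -35.3 kcal/mol: 2.2 kcal/mol apart, outside the coarser rule's margin of 2.0 kcal/mol.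

The class's rule on this step: -22.4 kcal/mol less 12.7 kcal/mol gives -35.1 kcal/mol, 0.2 kcal/mol from the computed -35.3 kcal/mol, inside the class's margin of 0.6 kcal/mol; on this step the class's rule is the closer of the two. B3LYP-D3(BJ)/def2-SVP puts this step's electronic reaction energy too high: on the same geometries ωB97M-V/def2-TZVP gives -33.5 kcal/mol.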